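You ask: which way round does the alkyne add to the diene, and what barrier does each orientation have?

Start with what the drawing gives you. The diene is `O=[N+]([O-])/[CH:3]=[CH:1]/[CH:7]=[CH2:6]`, a chain of four carbons running C3, C1, C7, C6. C3 carries a nitro group and one hydrogen, and C6 is a plain methylene end with no substituent. C1-C3 and C6-C7 are the double bonds, and C7-C1 is the single bond between them. The alkyne is `O=[N+]([O-])[C:9]#[C:2]C(F)(F)F`. Each carbon of its triple bond, C2-C9, carries one group: C9 a nitro group and C2 a trifluoromethyl group. The two ends of the diene differ, and so do the two ends of the alkyne, so the partners can meet in two ways.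

Take the ortho path to begin with. The reaction as drawn is `O=[N+]([O-])/[CH:3]=[CH:1]/[CH:7]=[CH2:6].O=[N+]([O-])[C:9]#[C:2]C(F)(F)F>>O=[N+]([O-])[C@@H:3]1[CH:1]=[CH:7][CH2:6][C:2](C(F)(F)F)=[C:9]1[N+](=O)[O-]`. C6-C2 forms and C3-C9 forms, so C3 and C9, the two carbons that carry nitro groups, end up bonded to each other. The meta path swaps the ends of the alkyne: `O=[N+]([O-])/[CH:3]=[CH:1]/[CH:7]=[CH2:6].O=[N+]([O-])[C:9]#[C:2]C(F)(F)F>>O=[N+]([O-])[C@@H:3]1[CH:1]=[CH:7][CH2:6][C:9]([N+](=O)[O-])=[C:2]1C(F)(F)F`. Now C6-C9 forms and C3-C2 forms, with C2 standing between C3 and C9 in the ring. Either way the product drawn is a six-membered ring. In both, C7-C1 rises to a double bond, C6-C7 and C1-C3 each drop to a single bond, and the triple bond C2-C9 becomes a double bond.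

What would one expect from these structures alone? The forecaster mistakenly reasoned that the nitro group on C3 would leave C6 as the most nucleophilic end of the diene, when in fact that group makes C6 the electrophilic end. It reasoned that the nitro group on C9 would make C2 the electrophilic carbon of the alkyne. From that view of C6, the forecaster expected that C6 and C2 would pair up well on the ortho path. It thought that the meta path would be a poorer electronic match at both new bonds. The forecaster argued that the two nitro groups would repel each other on the ortho path. It judged that the supposed matching of orbitals and charges would outweigh that repulsion. The forecaster expected that the ortho path would have the lower barrier.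

The setting, unless another is named: electronic energy, ωB97M-V/def2-TZVP//B3LYP-D3(BJ)/def2-SVP, the gas phase, with a barrier measured from the separated molecules. The blind forecast that the ortho path would have the lower barrier does not hold: the barrier in electronic energy above the separated molecules at ωB97M-V/def2-TZVP//B3LYP-D3(BJ)/def2-SVP in the gas phase on the meta path, 14.1 kcal/mol, and that on the ortho path, 13.8 kcal/mol, are about the same.

Now follow each path to its transition state, bond by bond. Bond orders are Wiberg bond orders in the IAO basis, at B3LYP-D3(BJ)/def2-SVP. The ortho transition state holds its reacting atoms in a ring of six atoms: C6, C2, C9, C3, C1 and C7. Of the two forming bonds there, C3-C9 at the ortho transition state, 2.46 Å, is longer than C6-C2, 2.27 Å. In terms of bond order, C6-C2 stands at 27% of its change in bond order at the ortho transition state, and C3-C9 stands at 18% of its change in bond order.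

Turn to the meta path, whose ring of six atoms runs C6, C9, C2, C3, C1 and C7. Among its forming bonds, C6-C9 at the meta transition state, 2.26 Å, is shorter than C3-C2, 2.49 Å. Measured by bond order, C6-C9 stands at 25% of its change in bond order at the meta transition state, and C3-C2 stands at 20% of its change in bond order. As for the position along the path, the transition state is early in both paths.

Back to the two barriers, this time as a gap: the barrier in electronic energy above the separated molecules at ωB97M-V/def2-TZVP//B3LYP-D3(BJ)/def2-SVP in the gas phase of the ortho path and that of the meta path lie 0.3 kcal/mol apart, which counts as about the same. For the question you asked, the ortho path and the meta path lie too close to name a winner.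

And the two products? The reaction energy in electronic energy between the separate, relaxed molecules of the two sides at ωB97M-V/def2-TZVP//B3LYP-D3(BJ)/def2-SVP in the gas phase on the meta path, -81.0 kcal/mol, and that on the ortho path, -81.6 kcal/mol, are about the same.

A second pair of barriers completes the comparison: the barrier in electronic energy above the separated molecules at B3LYP-D3(BJ)/def2-SVP in the gas phase on the meta path, 8.5 kcal/mol, and that on the ortho path, 8.3 kcal/mol, are about the same.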